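How do I read two one-molecule rearrangements side by side, starting from nothing but the drawings?

Begin by putting both on the page, in this order: the first reaction is `C[N:3]([O:8]N)[CH:5](N)N>>C[NH:3][C:5](N)(N)[O:8]N`, and the second reaction is `O[N:7]([C:4]#[C:9][NH2:13])[CH3:6]>>O/[N:7]=[C:4](\[C-:9]=[NH2+:13])[CH3:6]`. Take your time over each line, atom by atom, and keep a pencil ready for counting bonds to hydrogen, a count we will need near the end.

Start with the first reaction. What goes in is `C[N:3]([O:8]N)[CH:5](N)N`, one neutral molecule with nothing but single bonds. Its centre is N3, a nitrogen with three neighbours: a methyl group, the oxygen O8 and the carbon C5. O8 has one further neighbour, an amino group, and there stands a chain of nitrogen, oxygen and nitrogen. C5 carries two amino groups and one hydrogen, H5, besides its link to N3. Read the product side, `C[NH:3][C:5](N)(N)[O:8]N`, in the same way. N3 still holds its methyl group and still holds C5, but O8 has gone from it and H5 sits there in its place. C5 still holds both amino groups and now carries O8 where H5 used to be. The amino group on O8 travels with O8, untouched. The hydrogen and the oxygen have traded places across the pair N3 and C5.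

Four bonds change. C5-H5 breaks and N3-O8 breaks; N3-H5 forms and C5-O8 forms. At the transition state the reacting atoms form a ring of four atoms, and those four are N3, O8, C5 and H5. N3 and C5 stay bonded to each other throughout. Every bond on both sides is drawn single, and neither side carries a formal charge. What is there at the end that was absent at the start is an arrangement: N3 has a bond to hydrogen of its own, and C5 has no hydrogen left and is bonded to four atoms other than carbon. Count the bonds to hydrogen in what goes in: three on the methyl group, two on the amino group at O8, four on the amino groups at C5, and H5 itself. That count comes to ten.

The level is ωB97M-V/def2-TZVP on geometries from B3LYP-D3(BJ)/def2-SVP in the gas phase throughout; each barrier is counted from the minimum at the reactant end of the path. Temperature 298.15 K; zero-point and thermal terms from a frequency calculation at B3LYP-D3(BJ)/def2-SVP. For the first reaction, in kcal/mol: 65.0 in electronic energy, 59.6 with zero-point energy, 59.7 as an enthalpy, 59.4 as a free energy (harmonic, 1 atm), 59.4 as a free energy (low modes after Grimme, 1 M).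

Now the second reaction. What goes in is `O[N:7]([C:4]#[C:9][NH2:13])[CH3:6]`, again one neutral molecule, of a different build. N7 is a nitrogen with three neighbours: a hydroxyl group, the methyl carbon C6 and C4, one end of a carbon-carbon triple bond. The other end of the triple bond, C9, carries an amino group through N13. The product side is `O/[N:7]=[C:4](\[C-:9]=[NH2+:13])[CH3:6]`. Here the methyl carbon C6 sits on C4, N7 is doubly bonded to C4 and keeps its hydroxyl group, and C9 is drawn with a formal negative charge beside N13, which is drawn with a formal positive charge and doubly bonded to C9.

C6-N7 breaks and C6-C4 forms: the methyl group shifts from nitrogen to the neighbouring carbon. Those are the only two bonds drawn as breaking and forming, and the other changes are changes of order. N7-C4 rises to a double bond, C4-C9 drops to a single bond, and N13-C9 rises to a double bond. C4 starts with two neighbours, N7 and C9, and ends with three, N7, C9 and C6. At the transition state three of the five named atoms form a ring, and a bond that changes lies outside it. At the end there stand a carbon-nitrogen double bond and a pair of formal charges that were absent at the start, and the triple bond is gone. Count again: three bonds to hydrogen on the methyl group, one on the hydroxyl group and two on the amino group at N13. That count comes to six, and none of them is drawn as changing.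

The second reaction's barrier in kcal/mol: electronic energy 62.4; with zero-point energy 60.5; enthalpy 60.0; free energy (harmonic, 1 atm) 61.0; free energy (low modes after Grimme, 1 M) 61.0.

Lay the two drawings next to each other now: in the first reaction a hydrogen is among the atoms whose bonds form or break, in the second reaction none is; both start from one molecule and end as one; the two are paired because their electronic barriers lie within 5.0 kcal/mol, their heavy atoms within three, they share no molecule and are not of one class. Read off the structures, the two have other things in common. Each molecule carries a methyl group, at least one amino group and a single bond between nitrogen and oxygen, and in each the change runs across a pair of directly bonded atoms with a nitrogen at one end. They part in other ways. The first reaction keeps every bond single and every atom uncharged, with two bonds breaking and two forming; the second reaction has one bond breaking, one forming and three changing order. In the first reaction the nitrogen-oxygen bond is one of those that break; in the second reaction nitrogen and oxygen stay bonded. What moves differs too: a hydrogen and an oxygen with its amino group in the first reaction, a methyl group in the second. The first molecule has seven atoms other than hydrogen and no multiple bond; the second has six and a triple bond.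

Moving the standard state from 1 atm to 1 M leaves both free-energy barriers as they are: in each reaction one species goes in and one saddle point comes out. Apart from the standard state, the last step moves the first reaction's barrier by 0.0 and the second's by 0.0 kcal/mol: the low modes' treatment after Grimme.

In electronic energy the first reaction's barrier is the higher by 2.6 kcal/mol; in free energy (low modes after Grimme, 1 M) the second reaction's is, by 1.6 kcal/mol: the order has turned round. Zero-point energy gives -3.5, the step to enthalpy +0.6, the step to free energy -1.3 and the last step 0.0 kcal/mol to the first reaction's barrier less the second's: in sum -4.2 kcal/mol, from +2.6 kcal/mol in electronic energy to -1.6 kcal/mol in free energy (low modes after Grimme, 1 M); a plus raises the first reaction's barrier against the second's. The largest of the four parts is that of zero-point energy; in 74 of every 100 pairs of this kind (a hydrogen at the changing bonds in one reaction alone; both from one molecule to one) drawn as this one is, computed alike, in which one step leads at all, the same step leads; the parts of zero-point energy and of the step to enthalpy have opposite signs. Adding zero-point energy moves the first reaction's barrier by -5.4 and the second reaction's by -1.9 kcal/mol: the first reaction's step is the lower by 3.5 kcal/mol.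

C5-H5 breaks at the carbon that carries both amino groups, right beside N3, and it is the one bond that ties H5 to that carbon. In the optimised structures, the first reaction has ten modes above 2,500 cm-1 in the reactant and nine at the saddle point; the second has six and six; in both the first count equals the number of bonds to hydrogen atoms; C5-H5, the one bond to hydrogen that breaks in the first reaction, stands beside one such mode that is missing at its saddle point; the second reaction has no bond to hydrogen that breaks and keeps every such mode. For the stretches of the bonds to hydrogen and for everything else, the first reaction's zero-point step has -4.8 from the modes above 2,500 cm-1 and -0.6 kcal/mol from all other modes together, the second's -0.1 and -1.8 kcal/mol: the part of the modes above 2,500 cm-1 is the lower in the first reaction, by 4.7 kcal/mol. Back to the swap of hydrogen and oxygen beside the methyl shift: in this pair, as in 79 of 100 of its kind, the lower zero-point step is that of the reaction with a hydrogen among the atoms whose bonds form or break; here every pair of the kind is counted, whichever step leads, and only the two zero-point steps are compared. The modes above 2,500 cm-1 are the stretches of the bonds to hydrogen; in the first reaction the hydrogen whose bond breaks has no such stretch at the saddle point, and that stretch's zero-point energy comes off the barrier; of the 4.7 kcal/mol that the modes above 2,500 cm-1 put between the two zero-point steps, all other modes together take back 1.2 kcal/mol.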